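`Fc1ccc([C:2]#[N+:4][CH2-:7])cc1.C[Se][CH:5]=[CH2:8]>>C[Se][C@@H:5]1[C:2](c2ccc(F)cc2)=[N:4][CH2:7][CH2:8]1`

`Fc1ccc([C:2]#[N+:4][CH2-:7])cc1.FC(F)(F)[CH:5]=[CH2:8]>>Fc1ccc([C:2]2=[N:4][CH2:7][CH2:8][C@H:5]2C(F)(F)F)cc1`

Taken from left to right as drawn, each of the two reactions is a 1,3-dipolar cycloaddition of a nitrile ylide to an alkene.

The methylseleno member and the trifluoromethyl member differ in one group, the group on C5: a methylseleno group in the former, a trifluoromethyl group in the latter. The left-hand side of each reaction holds two molecules. One is the nitrile ylide common to the two members: C2 carries a fluorophenyl ring and is triply bonded to N4, N4 bears a formal positive charge, and the methylene end C7, bonded to N4, bears a formal negative charge. The other is the alkene, whose double bond C5-C8 links the substituted carbon C5 to the terminal methylene carbon C8. The right-hand side of each reaction holds one molecule, a five-membered ring of C2, N4, C7, C8 and C5 with no formal charges. Two bonds are new there: C2-C5 joins the aryl-bearing carbon of the ylide to the substituted alkene carbon, and C7-C8 joins the methylene end of the ylide to the terminal alkene carbon. No pair of atoms loses its bond altogether. C5-C8 drops to a single bond, and the carbon-nitrogen triple bond of the ylide stands as a double bond in the ring. The changed group is bonded directly to C5 on each side: to an alkene carbon on the left and to a ring carbon on the right, an atom whose bonds change.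

Right-hand side less left-hand side, taken between the separate, relaxed molecules of the two sides: that is either member's reaction energy; the reaction energies compared are electronic ones, from the single level B3LYP-D3(BJ)/def2-SVP; in the solvent model no structure is relaxed again: reactants and products stand as optimised in the gas phase; lower means more negative or less positive, and a lower member is named only where the two differ by more than 1.0 kcal/mol.

For the reaction energy in the gas phase the calculation returns -73.7 kcal/mol for the methylseleno member and -75.0 kcal/mol for the trifluoromethyl member: the trifluoromethyl member is lower in reaction energy by 1.3 kcal/mol.

In a conductor-like polarizable continuum model of acetonitrile the reaction energy of the methylseleno member is -72.8 kcal/mol and that of the trifluoromethyl member -74.3 kcal/mol; the trifluoromethyl member's reaction energy is the lower of the two, by 1.5 kcal/mol.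

The trifluoromethyl member's reaction energy less the methylseleno member's equals the energy of an exchange on paper, in which the trifluoromethyl member's reaction runs forwards and the methylseleno member's backwards.

On going from the gas phase to the conductor-like model of acetonitrile the reaction energy of the methylseleno member shifts by +0.9 kcal/mol, the one of the trifluoromethyl member by +0.7 kcal/mol; the difference between the two changes by 0.2 kcal/mol, from -1.3 kcal/mol to -1.5 kcal/mol.

Within the class (328 counted pairs from 315 reactions), signs aside, the median is 0.5 kcal/mol for a reaction energy's shift and 0.4 kcal/mol for a difference's change, and 0.7 kcal/mol bounds the change in eight pairs out of ten; 225 pairs can be ranked in the gas phase, and in the conductor-like model of acetonitrile the ranking is unchanged in 216, reversed in none and lost, as too close, in 9; this pair is one of the pairs counted for the class.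

If a pair is a new one of this class, the difference in the conductor-like model of acetonitrile can be put equal to the one in the gas phase, a rule that is off by 0.7 kcal/mol or less eight times out of ten; the lower member stays the lower in 216 of 225 pairs that can be ranked; single reaction energies are shifted more, but less than twice as much: 0.5 kcal/mol against 0.4 kcal/mol in the median; the 0.7 kcal/mol reflects how the differences scatter, not how accurate the continuum model is.

Carried over unchanged, this pair's difference would be off by 0.2 kcal/mol, within the 0.7 kcal/mol allowed; the ranking is the same both times: the trifluoromethyl member lies lower in the gas phase and in the conductor-like model of acetonitrile.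

How often such an estimate holds was counted on some computed cases of the class; for further cases it may hold less often.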